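On seeing `c1ccc([N+:2](=[CH2:3])[O-:1])cc1.CO[CH:9]=[CH2:4]>>CO[C@H:9]1[CH2:3][N:2](c2ccccc2)[O:1][CH2:4]1`, the forecaster thought about the ends of the two molecules and how they pair up. The step drawn here, read from left to right, is a 1,3-dipolar cycloaddition of a nitrone to an alkene. Partner A is `[CH2:3]=[N+:2]([O-:1])c1ccccc1`, which bears O1, N2 and C3, and partner B is `[CH2:4]=[CH:9]OC`, which bears C4 and C9.

The drawing can be read plainly. In partner A, N2 carries the phenyl ring and a formal positive charge, O1 carries a formal negative charge, and C3 is a methylene end joined to N2 by a double bond. In partner B, the methoxy group stands on C9, and C4 is the bare methylene end of the double bond to C9. C3-C9 forms and O1-C4 forms, so a ring of five atoms closes: O1, N2, C3, C9 and C4. C3-N2 drops to a single bond, and C9-C4 drops to a single bond. The phenyl ring stays on N2, and the methoxy group stays on C9.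

The forecaster reasoned that the methoxy group on partner B should make C4 the electron-rich end and give C9 partial positive character. In the forecaster's view O1 was the electron-rich end of partner A and C3 the electrophilic one. The forecaster concluded that joining C3 to C9 and O1 to C4 would bring the two electrophilic ends into contact and the two nucleophilic ends as well. It judged this pairing to be mismatched. The barrier would then stand noticeably above that of the matched orientation. The forecaster reasoned that no polar push-pull would drive one new bond ahead of the other. The transition state should therefore be fairly synchronous. C3-C9 was expected to stay somewhat longer than O1-C4. Both distances were expected to lie in the usual range for a ring closing in one event. From those distances the forecaster inferred a transition state placed centrally along the path, neither early nor late.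

Now to the calculation. The saddle point of this step carries a single imaginary frequency of 445i cm-1. Of the stretching of the two forming bonds in the imaginary mode, C3-C9 makes up 63%. The contact between the two carbon ends spans a C3-C9 distance of 2.09 Å at the transition state. The forecast of 2.22 Å for C3-C9 proved 0.13 Å too long, which counts as a hit. At the oxygen end of the forming ring, the contact spans an O1-C4 distance of 2.16 Å. The forecast of 2.12 Å for O1-C4 proved 0.04 Å too short, which counts as a hit. The guess that C3-C9 would stay longer than O1-C4 did not hold, however: C3-C9 is the shorter of the two at the transition state. The finished ring has a C3-C9 distance of 1.54 Å at the product end of the path and an O1-C4 distance of 1.44 Å.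

A distance tells a chemist only part of the story, and bond orders are the next thing to read. For these numbers, the bond orders are of Wiberg's kind, in the IAO basis, at B3LYP-D3(BJ)/def2-SVP. The two forming bonds show a bond order of 0.43 for C3-C9 at the transition state and a bond order of 0.34 for O1-C4. The bonds already present in the two molecules stand at a bond order of 1.29 for C3-N2, a bond order of 1.45 for C9-C4 and a bond order of 1.21 for N2-O1. Along the path, C3-C9 has made 44% of its change in bond order, and O1-C4 has made 36% of its change in bond order. On average the two forming bonds stand at 40% of their change in bond order. On the place of the saddle point along the path, the blind forecast that the transition state would be central holds: the saddle point is central. Along the path the bonds change in one stage.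

That leaves the energies, and the convention comes with them: the level is ωB97M-V/def2-TZVP//B3LYP-D3(BJ)/def2-SVP in the gas phase, the energies are given in electronic energy with zero-point energy and a barrier is counted from the complex of the two partners, unless something else is named. The frontier orbitals of the two molecules are a useful place to start. Partner A brings the HOMO of partner A at -6.2 eV at B3LYP-D3(BJ)/def2-SVP and the LUMO of partner A at -1.6 eV at B3LYP-D3(BJ)/def2-SVP. Partner B brings the HOMO of partner B at -6.3 eV at B3LYP-D3(BJ)/def2-SVP and the LUMO of partner B at 0.9 eV at B3LYP-D3(BJ)/def2-SVP. The gap from the HOMO of partner B to the LUMO of partner A at B3LYP-D3(BJ)/def2-SVP, 4.8 eV, is smaller than the gap from the HOMO of partner A to the LUMO of partner B at B3LYP-D3(BJ)/def2-SVP, 7.0 eV.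

Bending both molecules into their saddle-point shapes carries a price. The electronic distortion energy of partner A at B3LYP-D3(BJ)/def2-SVP in the gas phase, 14.5 kcal/mol, is larger than that of partner B, 10.0 kcal/mol. The return on that price is an electronic interaction energy of -14.7 kcal/mol between the two distorted partners at the transition state at B3LYP-D3(BJ)/def2-SVP in the gas phase. The 14.5 kcal/mol of electronic energy to distort partner A, the 10.0 kcal/mol of electronic energy to distort partner B and the electronic interaction energy of -14.7 kcal/mol between them add up to the barrier of 9.8 kcal/mol in electronic energy above the separated molecules at B3LYP-D3(BJ)/def2-SVP in the gas phase. The balance of the whole step is a reaction energy of -25.0 kcal/mol in electronic energy with zero-point energy between the minima at the two ends of the path at ωB97M-V/def2-TZVP//B3LYP-D3(BJ)/def2-SVP in the gas phase. For the climb from the complex, the calculation arrives at a barrier that comes to 22.1 kcal/mol in electronic energy with zero-point energy above the complex of the two partners at ωB97M-V/def2-TZVP//B3LYP-D3(BJ)/def2-SVP in the gas phase. The blind forecast of 15.0 kcal/mol for the barrier in electronic energy with zero-point energy above the complex of the two partners at ωB97M-V/def2-TZVP//B3LYP-D3(BJ)/def2-SVP in the gas phase proved 7.1 kcal/mol too low.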